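How much does the barrier of this step depend on the level of theory?

Let us begin with the bonds, in `Fc1c(F)c(F)c([N:8]=[N+:7]=[N-:5])c(F)c1F.C/[CH:3]=[CH:9]\C=O>>C[C@H:3]1[N:8](c2c(F)c(F)c(F)c(F)c2F)[N:7]=[N:5][C@H:9]1C=O`. The bonds to be made are N8-C3 and N5-C9. C3-C9 drops to a single bond, and N8-N7 drops to a single bond as well. No bond is drawn as breaking outright. C3 carries the methyl group, C9 carries the aldehyde group and N8 carries the pentafluorophenyl ring. In the product, C3, N8, N7, N5 and C9 make up a ring of five atoms.

The step drawn here, read from left to right, is a 1,3-dipolar cycloaddition of an azide to an alkene.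

At the saddle point the reacting atoms form a ring of five atoms, and the carbonyl group on C9 is s-cis, with its oxygen on the same side of its bond to C9 as the double bond C3-C9. The saddle point and the minima on both sides were optimised at B3LYP-D3(BJ)/def2-SVP, and every other level here is a single point on those geometries.

What does each of those other levels do to the barrier? How high is the barrier at each one? And what becomes of the reaction energy?

Before any number, one convention: unless the sentence names something else, read every energy as electronic energy at B3LYP-D3(BJ)/def2-SVP in the gas phase and every barrier as measured from the separated molecules.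

Let us take the shifts first, beginning with the dispersion term on its own: at B3LYP-D3(BJ)/def2-SVP, in electronic energy, the D3(BJ) dispersion term lowers the barrier, counted from the separated molecules, by 8.4 kcal/mol. Now the single points, one at a time. For the first of them, set against B3LYP-D3(BJ)/def2-SVP, B3LYP-D3(BJ)/def2-TZVP//B3LYP-D3(BJ)/def2-SVP raises the barrier, counted from the separated molecules, by 3.9 kcal/mol; both barriers are in electronic energy in the gas phase. Next in line, set against B3LYP-D3(BJ)/def2-SVP, M06-2X/def2-TZVP//B3LYP-D3(BJ)/def2-SVP raises the barrier, counted from the separated molecules, by 8.0 kcal/mol; both barriers are in electronic energy in the gas phase. The third case runs like this: set against B3LYP-D3(BJ)/def2-SVP, ωB97X-D/def2-SVP//B3LYP-D3(BJ)/def2-SVP raises the barrier, counted from the separated molecules, by 3.9 kcal/mol; both barriers are in electronic energy in the gas phase. For the fourth, set against B3LYP-D3(BJ)/def2-SVP, ωB97X-D/def2-TZVP//B3LYP-D3(BJ)/def2-SVP raises the barrier, counted from the separated molecules, by 8.0 kcal/mol; both barriers are in electronic energy in the gas phase.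

Now for the barriers themselves, in that same sequence: The barrier in electronic energy above the separated molecules in the gas phase, always with the saddle point and the minima on both sides as optimised at B3LYP-D3(BJ)/def2-SVP, comes to 9.2 kcal/mol at B3LYP-D3(BJ)/def2-SVP, 17.6 kcal/mol at B3LYP/def2-SVP, 13.1 kcal/mol at B3LYP-D3(BJ)/def2-TZVP, 17.2 kcal/mol at M06-2X/def2-TZVP, 13.1 kcal/mol at ωB97X-D/def2-SVP and 17.2 kcal/mol at ωB97X-D/def2-TZVP.

The reaction energies come next, level by level. The calculation starts from a reaction energy of -23.0 kcal/mol between the separate, relaxed molecules of the two sides, in electronic energy at B3LYP-D3(BJ)/def2-SVP in the gas phase. Beside it stands a reaction energy of -15.0 kcal/mol between the separate, relaxed molecules of the two sides, in electronic energy at B3LYP/def2-SVP//B3LYP-D3(BJ)/def2-SVP in the gas phase. The next single point brings a reaction energy of -17.3 kcal/mol between the separate, relaxed molecules of the two sides, in electronic energy at B3LYP-D3(BJ)/def2-TZVP//B3LYP-D3(BJ)/def2-SVP in the gas phase. Then comes a reaction energy of -24.9 kcal/mol between the separate, relaxed molecules of the two sides, in electronic energy at M06-2X/def2-TZVP//B3LYP-D3(BJ)/def2-SVP in the gas phase. After that stands a reaction energy of -31.3 kcal/mol between the separate, relaxed molecules of the two sides, in electronic energy at ωB97X-D/def2-SVP//B3LYP-D3(BJ)/def2-SVP in the gas phase. The final entry is a reaction energy of -25.5 kcal/mol between the separate, relaxed molecules of the two sides, in electronic energy at ωB97X-D/def2-TZVP//B3LYP-D3(BJ)/def2-SVP in the gas phase.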